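`CS[C:7](=[S:2])[O:6][c:4]1ccc(-c2cccc(C#N)c2)cc1`

C7 carries three groups: a methylthio group, a doubly bonded sulfur, S2, and a singly bonded oxygen, O6. O6 is joined in turn to C4, a carbon of a benzene ring. Opposite C4, that ring bears a second benzene ring with a cyano group on it. The step as drawn is `CS[C:7](=[S:2])[O:6][c:4]1ccc(-c2cccc(C#N)c2)cc1>>CS[C:7]([S:2][c:4]1ccc(-c2cccc(C#N)c2)cc1)=[O:6]`.

The step drawn here, read from left to right, is a 1,3 shift of an aryl group from oxygen to sulfur in O-aryl thiono compounds.

Setting the two sides against each other, C4-S2 forms and C4-O6 breaks, while O6-C7 rises to a double bond and C7-S2 drops to a single bond. How high is the saddle point of this step, and which number deserves the name "the barrier"?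

The bare electronic energy is the natural place to begin. Here the level is ωB97M-V/def2-TZVP//B3LYP-D3(BJ)/def2-SVP in the gas phase, energies are told in electronic energy and a barrier is measured from the reactant at its lowest located minimum, save where something else is named. For this shift the calculation gives a barrier of 41.1 kcal/mol above the reactant at its lowest located minimum, in electronic energy at ωB97M-V/def2-TZVP//B3LYP-D3(BJ)/def2-SVP in the gas phase.

What happens when vibrations enter the count? With the zero-point term included, the saddle point has a barrier of 39.5 kcal/mol above the reactant at its lowest located minimum, in electronic energy with zero-point energy at ωB97M-V/def2-TZVP//B3LYP-D3(BJ)/def2-SVP in the gas phase. The next kind of energy brings a barrier of 39.4 kcal/mol above the reactant at its lowest located minimum, in enthalpy at ωB97M-V/def2-TZVP//B3LYP-D3(BJ)/def2-SVP in the gas phase.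

The quantity that enters the rate of a step compares the saddle point and the reactant at a stated temperature and standard state. Here the computed value is a barrier of 40.9 kcal/mol above the reactant at its lowest located minimum, in free energy (harmonic, 1 atm) at ωB97M-V/def2-TZVP//B3LYP-D3(BJ)/def2-SVP in the gas phase.

Does the handling of the low modes change that value? Their treatment after Grimme yields a barrier of 40.0 kcal/mol above the reactant at its lowest located minimum, in free energy (low modes after Grimme, 1 atm) at ωB97M-V/def2-TZVP//B3LYP-D3(BJ)/def2-SVP in the gas phase.

And the standard state? The harmonic treatment now has a barrier of 40.9 kcal/mol above the reactant at its lowest located minimum, in free energy (harmonic, 1 M) at ωB97M-V/def2-TZVP//B3LYP-D3(BJ)/def2-SVP in the gas phase. The other treatment of the low modes shows a barrier of 40.0 kcal/mol above the reactant at its lowest located minimum, in free energy (low modes after Grimme, 1 M) at ωB97M-V/def2-TZVP//B3LYP-D3(BJ)/def2-SVP in the gas phase.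

From where is the count made? One molecule reacts here, and no complex of two partners arises. The minimum at the reactant end of the path is a starting point of its own, and it gives a barrier of 41.1 kcal/mol above the minimum at the reactant end of the path, in electronic energy at ωB97M-V/def2-TZVP//B3LYP-D3(BJ)/def2-SVP in the gas phase.

Where does the step lead?

The shift has a reaction energy that comes to -14.9 kcal/mol between the minima at the two ends of the path, in electronic energy at ωB97M-V/def2-TZVP//B3LYP-D3(BJ)/def2-SVP in the gas phase.

It also has a reaction energy that comes to -13.5 kcal/mol between the minima at the two ends of the path, in electronic energy at B3LYP-D3(BJ)/def2-SVP in the gas phase.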